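`N[CH:9]([N:8]=[CH2:3])[C:5](=O)O>>[NH2+]=[CH:9][N:8]([C:5](=O)O)[CH2-:3]`

As drawn, the reactant is an amino acid whose central carbon bears an amino group, a carboxylic acid group and the nitrogen of a methylene imine; the product is drawn with a formal anionic methylene and an iminium group. One bond forms, C5-N8, and one breaks, C9-C5. Which has come furthest at the transition state: the new bond from the carboxyl carbon to the imine nitrogen, or the breaking bond from that carbon to the central carbon?

The bond from C9 to the amino nitrogen goes from single to double as drawn; the Wiberg bond orders (IAO basis, at B3LYP-D3(BJ)/def2-SVP) of the other bonds that change, each at the reactant end of the path, at the transition state and at the product end: C5-N8 0.01, 0.75, 1.00; C9-C5 0.89, 0.42, 0.01; C3-N8 1.99, 1.50, 1.14.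

The carboxyl carbon C5 is the atom common to both of these bonds, and among the bonds that form or break the one furthest along at the transition state is C5-N8, which forms, at 75% of its change in bond order; the one least far along is C9-C5, which breaks, at 54%.

Atom by atom, the IAO charge, at B3LYP-D3(BJ)/def2-SVP, in e at the reactant end of the path, the transition state, the product end: C3 -0.08, -0.22, -0.47; N8 -0.25, -0.10, -0.06; C5 0.50, 0.52, 0.60; C9 0.07, 0.02, 0.00.

C3 is the terminal methylene carbon of the imine, joined to N8 alone among the heavy atoms and drawn with the formal negative charge in the product; among the labelled atoms C3 has become more negative by 0.14 e on the way to the transition state, more than any other. N8 is the imine nitrogen, placed between that methylene carbon and the central carbon C9 in the reactant and bearing the carboxylic acid group in the product; among the labelled atoms N8 has become more positive by 0.15 e on the way to the transition state, more than any other. Of the whole shift in charge on the labelled atoms about half lies before the transition state.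

Added up over the changing bonds that end at one atom, the Wiberg orders at the reactant end of the path, at the transition state and at the product end come to: N8 (C5-N8 and C3-N8): 2.00, 2.25, 2.14, highest at the transition state.

For the passage of the carboxylic acid group from carbon to nitrogen the calculation gives a 63.6 kcal/mol barrier in electronic energy above the minimum at the reactant end of the path at ωB97M-V/def2-TZVP//B3LYP-D3(BJ)/def2-SVP in the gas phase.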